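`[CoH:1]<-1(<-[C-:5]#[O+])(<-[P:3](C)(c2ccccc2)C)(<-[C-]#[O+])<-[CH:2](=[CH2:6]1)C[C@H]([C@@H]1[C@@H](O)[C@@H](O)[C@H](n2ccc(c3c2ncnc3N)=O)O1)O`

The organic partner is the alkene C2-C6, bound to Co1 through both carbons, and C2 carries a chain that ends in a sugar ring with a fused base. What does it cost H1 to reach C2? Start from the drawing of the step, which runs from a cobalt hydride to a cobalt alkyl:

`[CoH:1]<-1(<-[C-:5]#[O+])(<-[P:3](C)(c2ccccc2)C)(<-[C-]#[O+])<-[CH:2](=[CH2:6]1)C[C@H]([C@@H]1[C@@H](O)[C@@H](O)[C@H](n2ccc(c3c2ncnc3N)=O)O1)O>>[Co:1](<-[P:3](C)(C)c1ccccc1)(<-[C-:5]#[O+])([CH2:6][CH2:2]C[C@H]([C@H]1O[C@H]([C@H](O)[C@@H]1O)n1ccc(c2c(ncnc21)N)=O)O)<-[C-]#[O+]`

The step is a hydride shift from cobalt to the inner carbon of a bound alkene. Arrows mark atoms through which ligands lend electrons to the metal, and neighbouring carbons with arrows are held side-on as one unit. In the starting complex Co1 bears dimethylphenylphosphine and two carbon monoxide ligands. The alkene starts lined up with the bond from Co1 to H1. On Co1, P3 starts beside H1, and at the end it still stands beside H1. At the end the drawing has C6 as the alkene carbon bonded to Co1, with the phosphine and both carbonyls still on the metal. C2-H1 forms, and Co1-H1 and Co1-C2 pass into an agostic contact. Though it is not drawn, at the end H1 and C2 are still held by Co1, an agostic contact.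

The forecaster had the structures, the type of step, the method and a remark on the start, but no number. The forecaster judged the metal saturated and crowded, and it reasoned that little reorganisation was needed, which made a fast slip of H1 onto C2 likely while C6 tightened onto Co1. It reasoned that the phosphine, a stronger donor than carbon monoxide, made H1 more hydridic and the metal richer, which favoured migration, though it allowed for some pressure from P3 as the ligands rearranged. It expected the carbonyls to keep the metal electrophilic enough to hold the alkene and help polarise it. It judged the long sugar-bearing chain remote, a source of only modest hindrance, as hydrogen and not the metal arrives at the substituted carbon, and it expected the hydroxyl groups to affect conformation and leave the electronic barrier alone. It reasoned that a strong carbon-hydrogen bond and a cobalt-carbon bond were gained against the cobalt-hydride bond and the alkene pi bond, with an agostic contact from the new alkyl chain recovering part of the loss, and it expected a moderately downhill step. With a low barrier and a downhill step, it placed the saddle point early to central, with Co1-H1 only a little stretched and C2-H1 still long.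

Now to your question. The source of both geometries and energies is the neural network potential OrbMol v2; OrbMol v2 imitates ωB97M-V/def2-TZVPD, and a small network trained at this level on like steps corrected geometries and energies alike. All three points were computed as singlets. Barriers are counted from the starting form, as gas-phase electronic energy. The step has an activation barrier of 1.8 kcal/mol. A single starting conformer underlies the barrier. The second minimum sits 3.6 kcal/mol below the first. The guess for the barrier, 8.0 kcal/mol, was 6.2 kcal/mol too high. For end minus start the forecast came to -7.0 kcal/mol, 3.4 kcal/mol too low.

Next, follow the moving hydrogen as it leaves the metal. Co1-H1 goes from 1.47 Å at the start to 1.49 Å in the transition state and to 1.62 Å at the end. The forecast of 1.54 Å for Co1-H1 at the saddle lay 0.05 Å too long. Then watch it arrive at the alkene carbon. C2-H1 passes from 1.64 Å at the saddle point to 1.22 Å at the end. On C2-H1 at the saddle the forecaster offered 1.70 Å, which is 0.06 Å too long. The alkene carbons carry the rest of the story. Co1-C2 is 2.21 Å at the start, 2.13 Å at the transition state and 2.15 Å at the end. Co1-C6 moves from 2.06 Å in the transition state to 1.96 Å at the end. C2-C6 is 1.37 Å at the start, 1.40 Å in the transition structure and 1.47 Å at the end. The remaining ligands take part as well. Co1-P3 moves from 2.16 Å through 2.19 Å at the saddle point to 2.23 Å. Co1-C5 runs from 1.77 Å through 1.76 Å at the saddle to 1.73 Å. The angle C6-Co1-H1 is 89° at the saddle.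

One last word for your notebook. One barrier of the step, forward or back, is near the error of the method. Zero-point energy is missing from the electronic energies, while a hydrogen moves in this step. Forms with the ligands rearranged were not computed. No other reactive group of the molecule was examined. The earlier and later steps of the cycle were not computed.

Which carbon ends on cobalt was set by the drawing and not found by the calculation.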